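What has to be known before anything else is what stands on the page: `c1(ncccc1)-c1nnc(S(=O)(=O)[CH2:1][c:9]2c(cccc2F)Cl)cc1.C1(=O)c2c(cccc2)C(=O)[N:8]1[O:6]>>c1([c:9]([CH:1]S(=O)(c2ccc(-c3ccccn3)nn2)=O)c(Cl)ccc1)F.[N:8]1(C(c2ccccc2C1=O)=O)[OH:6]`.

On seeing the structures the forecaster reasoned that the oxygen-centred radical O6 would remove H1 from the benzylic carbon C1. What would the new bond be worth? The forecaster thought H1-O6 would be fairly weak for a bond of its kind because the oxyl radical should be well stabilised. And what help would the carbon radical get? The forecaster expected the two ortho halogens to twist the ring and to limit delocalisation into it. It reasoned that the sulfonyl group would add little help. The forecaster concluded that the step should be about thermoneutral or slightly uphill.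

What of polarity? The forecaster argued that an electrophilic oxyl radical would gain little from charge transfer out of a carbon fragment bearing such withdrawing groups. It expected some compensation from an acidified C1-H1 bond, and it reasoned that the mismatch would still put the barrier above that of a simple benzylic hydrocarbon. The forecaster also expected a small entropic penalty from a tighter transition state.

Where should the hydrogen sit? The forecaster expected H1 to lie roughly central in a nearly thermoneutral transfer between carbon and oxygen. It expected H1-O6 to be the shorter of the two distances because bonds of oxygen to hydrogen should be intrinsically shorter than those of carbon. It expected C1-H1 to be stretched in a slightly uphill step.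

Each of these claims needs a number, and the first thing to settle is what sort of step the calculation describes.

The drawing shows a hydrogen atom transfer to the phthalimide N-oxyl radical.

Gas-phase free energy (298 K, 1 atm, low modes after Grimme) is meant, measured from the complex of both partners.

The source of the energies and structures is the neural network potential OrbMol v2. The potential mimics ωB97M-V/def2-TZVPD. Every electronic energy carries a correction from a small network trained on like steps at the potential's target DFT level.

How large is the barrier? Here the step needs a 27.4 kcal/mol barrier. The start is one located arrangement of the partners, in one conformer, which need not be the lowest.

The blind guess of 18.0 kcal/mol for the barrier was 9.4 kcal/mol too low.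

And what separates the two sides of the step? Next comes a 15.4 kcal/mol reaction energy from the first minimum to the last, where the products remain together as one complex. At this level, and measured between these complexes, the step lies further uphill than the forecaster expected.

How far does the change reach beyond the transferred hydrogen? Around C1 the optimised structures give C1-C9 measuring 1.50 Å at the path's start, a C1-C9 distance of 1.47 Å in the transition structure and a C1-C9 distance of 1.41 Å at the end of the path. At O6 the same three structures give N8-O6 of length 1.25 Å at the path's start, an N8-O6 distance of 1.32 Å at the saddle point and an N8-O6 distance of 1.37 Å at the product end of the path.

That leaves H1 itself, and the carbon side comes up for inspection now. The reactant has a C1-H1 length of 1.09 Å at the path's start, and the transition state has C1-H1 of length 1.39 Å at the transition state.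

The guess of 1.32 Å for C1-H1 came out 0.07 Å too short.

What about the oxygen side? The product has H1-O6 measuring 0.97 Å at the product end of the path, and the transition state has an H1-O6 separation of 1.15 Å at the saddle.

The guess of 1.20 Å for H1-O6 turned out 0.05 Å too long. The correction enters the electronic energy only, and the thermal terms are the potential's own.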